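`O=C[C@]1(Cl)C[C@H:1]2[C:5](=O)[O:6][C@@H:3]1[CH:9]=[CH:7]2`

C1-C5 and C3-O6 are the bonds to weigh among those made and broken in `O=C[C@]1(Cl)C[C@H:1]2[C:5](=O)[O:6][C@@H:3]1[CH:9]=[CH:7]2>>O=[C:5]=[O:6].O=C[C@]1(Cl)C[CH:1]=[CH:7][CH:9]=[CH:3]1`. As drawn, from left to right, this step is a retro-Diels-Alder loss of carbon dioxide from the bicyclic adduct of a 2-pyrone and an alkene. The reactant is a bicycle whose bridgeheads C1 and C3 each carry one hydrogen and are linked by three bridges of two atoms each. One bridge is the lactone unit, with C5 on C1, O6 on C3 and a carbonyl oxygen on C5. The second is the C7-C9 double bond, with C7 on C1 and C9 on C3. The third runs from a methylene on C1 to a carbon on C3 that bears a chlorine atom and a formyl group. C1-C5 breaks between two carbons and C3-O6 breaks between carbon and oxygen, and no pair of atoms that stands apart in the reactant becomes bonded. O6-C5 rises to a double bond, which gives carbon dioxide, `O=C=O`. C1-C7 and C9-C3 each rise to a double bond, and C7-C9 drops to a single bond. The other product is the six-membered carbocycle `O=C[C@@]1(Cl)[CH:3]=[CH:9][CH:7]=[CH:1]C1`, in which the double bonds C1-C7 and C9-C3 are joined through C7-C9. Each barrier stands above the reactant at its lowest located minimum; every structure stays as optimised in the gas phase; a solvent model changes the energy alone; the level is B3LYP-D3(BJ)/def2-SVP throughout, and the kind of energy is electronic. The barrier of this step is 33.2 kcal/mol in the gas phase, 31.9 kcal/mol in a conductor-like polarizable continuum model of acetonitrile: the change of medium shifts the barrier by -1.3 kcal/mol. Looking at all 400 counted steps of this class, the median shift of the barrier is -1.8 kcal/mol; eight of ten lie between -2.4 kcal/mol and -0.8 kcal/mol; this step, itself counted, lies within that span. For a further step that belongs to this class, the estimate of the barrier in the conductor-like model of acetonitrile is the value in the gas phase less 1.8 kcal/mol, in most cases within 1.0 kcal/mol, the farthest that the span runs from its median; the margin is on the shift alone, not on how true the continuum model is; with 1.0 kcal/mol of margin on 1.8 kcal/mol, eight cases of ten share the sign of the shift, while its size runs from -2.4 kcal/mol to -0.8 kcal/mol. This step's barrier by the rule is 33.2 kcal/mol less 1.8 kcal/mol, which is 31.4 kcal/mol, while the conductor-like model of acetonitrile gives 31.9 kcal/mol, so that 0.5 kcal/mol lies between the two, inside the margin; had nothing been taken off, 1.3 kcal/mol would lie between the two.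

How often such an estimate holds was counted on some computed cases of the class; for further cases it may hold less often.

This step's gas-phase barrier is better taken from ωB97M-V/def2-TZVP, which on the same geometries gives 40.5 kcal/mol.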